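`C[CH:9]=[C:8]=O.FC(F)[CH:5]=[O:2]>>C[C@@H:9]1[C:8](=O)[O:2][C@@H:5]1C(F)F`

`C[CH:9]=[C:8]=O.Fc1cc(F)cc([CH:5]=[O:2])c1>>C[C@H:9]1[C:8](=O)[O:2][C@H:5]1c1cc(F)cc(F)c1`

The two reactions drawn here belong to one class: read from left to right, each is a [2+2] cycloaddition of a ketene with a carbonyl compound to a beta-lactone.

The ketene partner is the same in the difluoromethyl member and the 3,5-difluorophenyl member. It is a small molecule in which C9 carries a methyl group and one hydrogen and is double-bonded to C8, and C8 is in turn double-bonded to its own oxygen. The reacting part of the aldehyde partner is also the same in both: C5 carries one hydrogen and is double-bonded to O2. Two bonds form in each reaction, C9-C5 and C8-O2. C9-C8 drops to a single bond, and C5-O2 drops to a single bond, so neither link is cut as drawn. The one change is the group on C5, an atom that takes on a new bond. In the difluoromethyl member, C5 carries a carbon with two fluorines and one hydrogen. In the 3,5-difluorophenyl member, C5 carries a benzene ring with fluorines at positions three and five, counted from the ring carbon joined to C5. Each product is a beta-lactone, with a four-membered ring of three carbons and one oxygen. In that ring, C8 keeps its carbonyl oxygen, C9 keeps its methyl group, and C5 keeps the varied group.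

Both members' barriers are counted from the separated molecules; the numbers compared are barriers at B3LYP-D3(BJ)/def2-SVP in the gas phase; a gap is called only where it is larger than 1.0 kcal/mol; the geometries come from B3LYP-D3(BJ)/def2-SVP for both kinds of energy, the harmonic frequencies from the same level; the zero-point-corrected energy is the electronic energy plus the zero-point energy of the harmonic vibrations.

The difluoromethyl member comes to a barrier of 17.1 kcal/mol in electronic energy, the 3,5-difluorophenyl member to one of 18.8 kcal/mol; the difluoromethyl member's is the lower by 1.7 kcal/mol.

In the zero-point-corrected energy the calculation gives 18.6 kcal/mol for the difluoromethyl member and 19.9 kcal/mol for the 3,5-difluorophenyl member, a gap of 1.3 kcal/mol with the difluoromethyl member as the lower.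

The difluoromethyl member's barrier moves by +1.5 kcal/mol from electronic energy to the zero-point-corrected energy, the 3,5-difluorophenyl member's by +1.1 kcal/mol; taken as the 3,5-difluorophenyl member's barrier less the difluoromethyl member's, the gap is +1.7 kcal/mol in electronic energy and +1.3 kcal/mol in the zero-point-corrected energy, a move of 0.4 kcal/mol.

Across 461 counted pairs of 357 reactions in this class, 1.6 kcal/mol is the median size of a barrier's move and 0.1 kcal/mol that of a gap's; eight of ten gaps move by 0.3 kcal/mol or less; counted over the 338 pairs whose gap is called in electronic energy: the same order in the zero-point-corrected energy in 333, the other order in none, too close to call in 5; this pair is among those counted.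

Turning to a further pair of the class, the gap in the zero-point-corrected energy is estimated as the gap in electronic energy, plus or minus 0.3 kcal/mol in eight cases of ten; a barrier by itself moves by 1.6 kcal/mol in the median, at least twice as far as a gap (0.1 kcal/mol); the 0.3 kcal/mol comes from the spread of the gaps' moves and holds nothing of the error of the harmonic treatment.

Worked on this pair: a move of 0.4 kcal/mol, beyond the 0.3 kcal/mol that eight of ten keep; and the order stands: the lower barrier is the difluoromethyl member's in electronic energy and in the zero-point-corrected energy.

How often such an estimate holds was counted on some computed cases of the class; for further cases it may hold less often.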